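The bonds to be broken in `C[C:2]1=[CH:1][CH:5]=[C:8](c2ccncc2)[CH2:6][S:9](=O)(=O)[CH2:3]1>>C[C:2](/[CH:1]=[CH:5]\[C:8](c1ccncc1)=[CH2:6])=[CH2:3].O=[S:9]=O` are C6-S9 and C3-S9, the two links from the sulfur atom S9 to carbon. The step drawn here, read from left to right, is a cheletropic loss of sulfur dioxide from a 2,7-dihydrothiepine 1,1-dioxide to a hexa-1,3,5-triene whose middle double bond is cis along the chain. The reactant `C[C:2]1=[CH:1][CH:5]=[C:8](c2ccncc2)[CH2:6][S:9](=O)(=O)[CH2:3]1` is a seven-membered ring of six carbon atoms and the sulfur atom. Read round from sulfur, the ring runs S9, C3, C2, C1, C5, C8, C6 and back to S9. S9 carries two oxo oxygens and is bonded to two methylene carbons, C3 and C6. Between these methylene carbons lies a diene unit, with the double bonds C1-C2 and C8-C5 joined by the single bond C5-C1. Breaking C6-S9 and C3-S9 opens the ring and releases S9 with its two oxygens as sulfur dioxide, `O=[S:9]=O`. The six ring carbons remain as a chain, C3, C2, C1, C5, C8, C6, in the triene `[CH2:3]=[C:2](C)/[CH:1]=[CH:5]\[C:8](=[CH2:6])c1ccncc1`. No new bond joins atoms that are unbonded in the reactant. The bonds of the carbon chain change their drawn order along its whole length instead. C6-C8 rises to a double bond, C2-C3 rises to a double bond, and C5-C1 rises to a double bond. C1-C2 drops to a single bond, and C8-C5 drops to a single bond. Each carbon that gives up its bond to sulfur ends as a terminal methylene group. Two groups sit on this carbon frame. A methyl group stands on C2, the neighbour of C3, and a pyridine ring stands on C8, the neighbour of C6, attached through the ring position opposite the pyridine nitrogen. C3 and C6 themselves carry two hydrogens each, and C1 and C5 carry one hydrogen each. As drawn, the two breaking bonds therefore differ in their surroundings: C3-S9 has the methyl-bearing carbon next to C3, and C6-S9 has the pyridine-bearing carbon next to C6. In the triene, C2 carries the methyl group beside its double bond to C3, and C8 carries the pyridine ring beside its double bond to C6. Energies are electronic, at B3LYP-D3(BJ)/def2-SVP in the gas phase, counted from the minimum at the reactant end of the path; how far a bond has come means the share made of its change in Wiberg bond order between the path's two ends. 23.4 kcal/mol is the barrier, +15.6 kcal/mol the reaction energy. At the saddle point C6-S9 measures 2.20 Å (bond order 0.37) and C3-S9 measures 2.54 Å (bond order 0.18). The 106 steps of its class, computed alike, have a median of 64% for how far the two breaking bonds have come at the saddle point, and eight of ten lie between 59% and 67%; here it is 64% on the mean: this step lies inside that span. Cut in two at their median reaction energy, +12.3 kcal/mol, these steps part so: the less uphill half has its saddle points at a median of 63%, the other half at 65%: 2 points apart, the less uphill half the less far along, but step by step the tie is weak (a correlation of +0.47 between reaction energy and progress; under +0.50): in this class the two halves do not part clearly; this step is of the more uphill half. Beside two other classes computed alike, from the most downhill on, each with its median reaction energy and the median of how far the bonds have come at its saddle points: 127 steps of the kind a 1,2-shift of hydrogen in a singlet carbene: -55.2 kcal/mol, 48%; 195 steps of the kind a rearrangement of an isocyanide to a nitrile: -19.3 kcal/mol, 61%; this step's own class, 106 steps: +12.3 kcal/mol, 64%. A next step of this step's class has 5 points to allow for around the class's median: eight of ten or more of its steps keep within that. On the same geometries the more reliable ωB97M-V/def2-TZVP gives this step a barrier of 39.6 kcal/mol and a reaction energy of +23.7 kcal/mol. At ωB97M-V/def2-TZVP the median reaction energy for this step's class would be about +22 kcal/mol in place of +12.3 kcal/mol.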